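`[N-:2]=[N+:4]=[O:8].C/[CH:5]=[CH:7]/CC#N>>C[C@H:5]1[N:2]=[N:4][O:8][C@@H:7]1CC#N`

`[N-:2]=[N+:4]=[O:8].C/[CH:5]=[CH:7]/C1OCCO1>>C[C@@H:5]1[N:2]=[N:4][O:8][C@H:7]1C1OCCO1`

The two reactions shown share their class: either one, taken from left to right as drawn, is a 1,3-dipolar cycloaddition of nitrous oxide to an alkene.

The cyanomethyl member and the 1,3-dioxolan-2-yl member share one left-hand partner, the three-atom chain N2, N4, O8 of nitrous oxide, with N2 and O8 as its two ends. Each also has on its left-hand side an alkene with a double bond between C5 and C7 and a methyl group on C5. On the right-hand side of each reaction stands a single molecule built on a new ring of five atoms: N2, N4, O8, C7 and C5. The right-hand side has two bonds that the left-hand side lacks: O8-C7 forms between the oxygen end and one alkene carbon, and N2-C5 forms between the nitrogen end and the other. O8-N4 and C7-C5, each double on the left, drop to single bonds. The changed group is on C7. In the cyanomethyl member it is a methylene carbon carrying a cyano group, attached to C7 through that methylene carbon. In the 1,3-dioxolan-2-yl member it is a separate five-membered ring with two oxygens, attached to C7 through the carbon between those oxygens. On the left-hand side that group is on an alkene carbon whose bonds change; on the right-hand side it is on the same atom, C7, now a ring carbon bonded to O8 and C5.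

The structures of reactants and products were optimised once, in the gas phase, and both media use them; right-hand side less left-hand side, taken between the separate, relaxed molecules of the two sides: that is either member's reaction energy; lower means further towards the negative; at 1.0 kcal/mol or less apart, two reaction energies are too close to call; the reaction energies compared are electronic ones, from the single level B3LYP-D3(BJ)/def2-SVP.

In the gas phase, -8.5 kcal/mol is computed as the reaction energy of the cyanomethyl member, -10.9 kcal/mol as that of the 1,3-dioxolan-2-yl member, so that the 1,3-dioxolan-2-yl member lies 2.4 kcal/mol lower.

In a conductor-like polarizable continuum model of toluene the reaction energy of the cyanomethyl member is -9.7 kcal/mol and that of the 1,3-dioxolan-2-yl member -11.7 kcal/mol, so that the 1,3-dioxolan-2-yl member lies 2.0 kcal/mol lower.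

The 1,3-dioxolan-2-yl member's reaction energy less the cyanomethyl member's equals the energy of an exchange on paper, in which the 1,3-dioxolan-2-yl member's reaction runs forwards and the cyanomethyl member's backwards.

Between the gas phase and the conductor-like model of toluene the shifts in reaction energy are -1.2 kcal/mol for the cyanomethyl member, -0.8 kcal/mol for the 1,3-dioxolan-2-yl member; with its sign, the difference is -2.4 kcal/mol before and -2.0 kcal/mol after the change, 0.4 kcal/mol apart.

For 242 counted pairs from 211 reactions of the class, the median sizes are 1.0 kcal/mol for the shift of a reaction energy and 0.3 kcal/mol for the change of a difference; in eight pairs out of ten the change stays at 0.6 kcal/mol or less; 177 pairs can be ranked in the gas phase, and in the conductor-like model of toluene the ranking is unchanged in 166, reversed in none and lost, as too close, in 11; the pairs counted for the class include this pair.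

Given a further pair from this class, no correction is applied: the difference in the gas phase is taken over in the conductor-like model of toluene, and eight times out of ten that misses by 0.6 kcal/mol or less; the lower member stays the lower in 166 of 177 pairs that can be ranked; for a single reaction energy the median shift is 1.0 kcal/mol: at least twice a difference's 0.3 kcal/mol; what is measured is the change of medium, not the error of the continuum model.

This pair's own difference changes by 0.4 kcal/mol between the two settings, within the rule's 0.6 kcal/mol; in the gas phase as in the conductor-like model of toluene, the lower reaction energy belongs to the 1,3-dioxolan-2-yl member.

How often such an estimate holds was counted on some computed cases of the class; for further cases it may hold less often.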